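Notes to self, one step, so I can find it again. The drawing to work from is `[H]/N=[CH:2]\[CH:4]=[C:9](\C)[O:6]O`. C9 carries a methyl group and, through O6, a hydroperoxy group, and it is double-bonded to C4. C4 carries one hydrogen and is joined by a single bond to C2. C2 is the carbon of an imine, and the nitrogen of that imine carries a hydrogen. C9 and C4 stand between O6 and C2 in the chain.

The step takes one molecule to two, `[CH:4]#[C:9]C` and `[H]/N=[CH:2]\[O:6]O`. The methyl group stays on C9. In the reactant C2 is bonded to nitrogen and C4; in `[H]/N=[CH:2]\[O:6]O` it is bonded to nitrogen and O6. In the same step C2-O6 forms, C4-C2 breaks and C9-O6 breaks. C9-C4 is drawn double in the reactant and triple in `[CH:4]#[C:9]C`. The oxygen-oxygen bond and the imine double bond are drawn in the same way on both sides. At the saddle point the reacting atoms C2, C4, C9 and O6 form a ring of four atoms.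

The saddle point and the minima on both sides were optimised at B3LYP-D3(BJ)/def2-SVP. Every other level here is a single point on those structures. How high is the saddle point at the level of the geometry? What do the other levels give on those structures? And how far does each of them stand from the level of the geometry?

What follows is electronic energy at B3LYP-D3(BJ)/def2-SVP in the gas phase wherever nothing else is named, with each barrier counted from the minimum at the reactant end of the path. On the way from `[H]/N=C\C=C(\C)OO` to the two products, the calculation finds an 89.3 kcal/mol barrier in electronic energy above the minimum at the reactant end of the path at B3LYP-D3(BJ)/def2-SVP in the gas phase. Going by the names of the levels, the next one gives an 89.4 kcal/mol barrier in electronic energy above the minimum at the reactant end of the path at B3LYP/def2-SVP//B3LYP-D3(BJ)/def2-SVP in the gas phase. The third level brings a 90.9 kcal/mol barrier in electronic energy above the minimum at the reactant end of the path at M06-2X/def2-TZVP//B3LYP-D3(BJ)/def2-SVP in the gas phase. The fourth level carries an 89.4 kcal/mol barrier in electronic energy above the minimum at the reactant end of the path at ωB97M-V/def2-TZVP//B3LYP-D3(BJ)/def2-SVP in the gas phase.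

Now the other end of the path, with the two products drawn apart. The level of the geometry has a reaction energy in electronic energy between the minima at the two ends of the path at B3LYP-D3(BJ)/def2-SVP in the gas phase that comes to 28.6 kcal/mol. Next by name stands a reaction energy in electronic energy between the minima at the two ends of the path at B3LYP/def2-SVP//B3LYP-D3(BJ)/def2-SVP in the gas phase that comes to 27.2 kcal/mol. The third level shows a reaction energy in electronic energy between the minima at the two ends of the path at M06-2X/def2-TZVP//B3LYP-D3(BJ)/def2-SVP in the gas phase that comes to 23.5 kcal/mol. The fourth level has a reaction energy in electronic energy between the minima at the two ends of the path at ωB97M-V/def2-TZVP//B3LYP-D3(BJ)/def2-SVP in the gas phase that comes to 24.6 kcal/mol.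

Back to the barrier, and to the distance of each level from the level of the geometry, in the order of the names. In the calculation, set against B3LYP-D3(BJ)/def2-SVP, B3LYP/def2-SVP//B3LYP-D3(BJ)/def2-SVP moves the barrier, counted from the minimum at the reactant end of the path, by 0.1 kcal/mol, which counts as about the same, both in electronic energy in the gas phase. Then, set against B3LYP-D3(BJ)/def2-SVP, M06-2X/def2-TZVP//B3LYP-D3(BJ)/def2-SVP raises the barrier, counted from the minimum at the reactant end of the path, by 1.6 kcal/mol, both in electronic energy in the gas phase. And at the end of the row, set against B3LYP-D3(BJ)/def2-SVP, ωB97M-V/def2-TZVP//B3LYP-D3(BJ)/def2-SVP moves the barrier, counted from the minimum at the reactant end of the path, by 0.2 kcal/mol, which counts as about the same, both in electronic energy in the gas phase.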